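In `C[C:9]#[N+:3][O-:2].COc1ccc(C[C:4]#[CH:7])cc1>>COc1ccc(C[c:4]2[c:9](C)[n:3][o:2][cH:7]2)cc1`, a methyl group sits on C9, a methylene carrying a methoxyphenyl ring sits on C4, and C7 bears a hydrogen. C9 is bonded to N3, which carries O2. As drawn, from left to right, this step is a 1,3-dipolar cycloaddition of a nitrile oxide to an alkyne. Two bonds form, C9-C4 and O2-C7, and the reacting atoms form a ring of five atoms at the transition state.

From the structures, the forecaster judged that the methyl group on C9 would do little to the dipole. The forecaster assumed that the methylene would insulate the ring from the triple bond, so that the alkyne should behave as a plain terminal alkyl alkyne. Joining C9 to C4 should put two substituents next to each other, and that should add to the barrier. For the energy of the whole step, the forecaster reasoned that two pi bonds would become two sigma bonds and that an aromatic ring would be gained. It expected heat to be released, and it thought the adjacent substituents would temper that release.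

What follows is electronic energy at ωB97M-V/def2-TZVP on geometries from B3LYP-D3(BJ)/def2-SVP in the gas phase wherever nothing else is named, with each barrier counted from the separated molecules. The calculation places the saddle point at a barrier of 14.6 kcal/mol in electronic energy above the separated molecules at ωB97M-V/def2-TZVP//B3LYP-D3(BJ)/def2-SVP in the gas phase. The blind forecast of 14.0 kcal/mol for the barrier in electronic energy above the separated molecules at ωB97M-V/def2-TZVP//B3LYP-D3(BJ)/def2-SVP in the gas phase lies 0.6 kcal/mol under the calculated value and counts as a hit.

That figure is one of several for the same saddle point. Zero-point energy is the vibrational energy that a molecule keeps even at absolute zero. With that term included, the saddle point stands at a barrier of 15.7 kcal/mol in electronic energy with zero-point energy above the separated molecules at ωB97M-V/def2-TZVP//B3LYP-D3(BJ)/def2-SVP in the gas phase. Enthalpy comes next, with a barrier of 15.0 kcal/mol in enthalpy above the separated molecules at ωB97M-V/def2-TZVP//B3LYP-D3(BJ)/def2-SVP in the gas phase. Going from electronic energy to enthalpy at B3LYP-D3(BJ)/def2-SVP in the gas phase moves the barrier, counted from the separated molecules, by 0.4 kcal/mol, which counts as about the same. The step to free energy brings a barrier of 27.6 kcal/mol in free energy (harmonic, 1 atm) above the separated molecules at ωB97M-V/def2-TZVP//B3LYP-D3(BJ)/def2-SVP in the gas phase. A separate treatment of the low modes leads to a barrier of 28.3 kcal/mol in free energy (low modes after Grimme, 1 atm) above the separated molecules at ωB97M-V/def2-TZVP//B3LYP-D3(BJ)/def2-SVP in the gas phase. The standard state is the remaining choice, and the harmonic treatment then gives a barrier of 25.8 kcal/mol in free energy (harmonic, 1 M) above the separated molecules at ωB97M-V/def2-TZVP//B3LYP-D3(BJ)/def2-SVP in the gas phase. With both choices made, the calculation arrives at a barrier of 26.4 kcal/mol in free energy (low modes after Grimme, 1 M) above the separated molecules at ωB97M-V/def2-TZVP//B3LYP-D3(BJ)/def2-SVP in the gas phase. Going from electronic energy to free energy (low modes after Grimme, 1 M) at B3LYP-D3(BJ)/def2-SVP in the gas phase raises the barrier, counted from the separated molecules, by 11.8 kcal/mol.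

The same geometries can also be carried to other levels of theory. The barrier in electronic energy above the separated molecules in the gas phase, always with the saddle point and the minima on both sides as optimised at B3LYP-D3(BJ)/def2-SVP, comes to 10.5 kcal/mol at B3LYP-D3(BJ)/def2-SVP, 10.7 kcal/mol at PBE0-D3(BJ)/def2-SVP, 14.9 kcal/mol at ωB97X-D/6-311+G(d,p), 16.7 kcal/mol at ωB97X-D/def2-TZVP and 14.6 kcal/mol at ωB97M-V/def2-TZVP. Set against the level of the geometries themselves, going from B3LYP-D3(BJ)/def2-SVP to PBE0-D3(BJ)/def2-SVP//B3LYP-D3(BJ)/def2-SVP, in electronic energy in the gas phase, moves the barrier, counted from the separated molecules, by 0.2 kcal/mol, which counts as about the same. The first of the two remaining comparisons runs as follows in the calculation: going from B3LYP-D3(BJ)/def2-SVP to ωB97X-D/6-311+G(d,p)//B3LYP-D3(BJ)/def2-SVP, in electronic energy in the gas phase, raises the barrier, counted from the separated molecules, by 4.4 kcal/mol. The second one concerns the other basis set, where going from B3LYP-D3(BJ)/def2-SVP to ωB97X-D/def2-TZVP//B3LYP-D3(BJ)/def2-SVP, in electronic energy in the gas phase, raises the barrier, counted from the separated molecules, by 6.2 kcal/mol.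

The step leads on to the isoxazole ring of `COc1ccc(Cc2conc2C)cc1`. The path ends with a -73.2 kcal/mol reaction energy in electronic energy between the minima at the two ends of the path at B3LYP-D3(BJ)/def2-SVP in the gas phase. The same minima carry a -77.0 kcal/mol reaction energy in electronic energy between the minima at the two ends of the path at ωB97M-V/def2-TZVP//B3LYP-D3(BJ)/def2-SVP in the gas phase. The separate molecules show a -83.6 kcal/mol reaction energy in electronic energy between the separate, relaxed molecules of the two sides at ωB97M-V/def2-TZVP//B3LYP-D3(BJ)/def2-SVP in the gas phase. For the energy of the whole step, the blind forecast of -72.0 kcal/mol for the reaction energy in electronic energy between the separate, relaxed molecules of the two sides at ωB97M-V/def2-TZVP//B3LYP-D3(BJ)/def2-SVP in the gas phase lies 11.6 kcal/mol over the calculated value.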